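`c1ccc([N-:5][N+:1]#[CH:6])cc1.Fc1ccc([C:8]#[CH:4])cc1>>Fc1ccc(-[c:8]2[n:5](-c3ccccc3)[n:1][cH:6][cH:4]2)cc1`

`c1ccc([N-:5][N+:1]#[CH:6])cc1.COB(OC)[C:8]#[CH:4]>>COB(OC)[c:8]1[n:5](-c2ccccc2)[n:1][cH:6][cH:4]1`

Taken from left to right as drawn, the one reaction is a 1,3-dipolar cycloaddition of a nitrile imine to an alkyne and so is the other.

The 4-fluorophenyl member and the dimethoxyboryl member start from the same nitrile imine: a phenyl ring stands on N5, N5 is joined to N1, and N1 is joined by a triple bond to C6, which carries a hydrogen. The formal negative charge is drawn on N5 and the formal positive charge on N1. The second molecule on each left-hand side is a terminal alkyne, in which C4 carries a hydrogen and is joined by a triple bond to C8. Each right-hand side is one molecule, a pyrazole with a ring of five atoms running C8, N5, N1, C6 and C4. Two bonds form, C6-C4 and N5-C8, and these close the ring. The triple bonds C6-N1 and C4-C8 are gone: each of these atom pairs remains joined by a bond of the ring. The formal charges on N1 and N5 are gone as well.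

The changed group stands on C8 on both sides of each reaction, directly on an atom whose bonds change. In the 4-fluorophenyl member, C8 is joined to a benzene ring with fluorine para to the point of attachment. In the dimethoxyboryl member, C8 is joined to a boron atom bearing two methoxy groups. On the left-hand side C8 is an alkyne carbon; on the right-hand side it is the ring carbon joined to N5 and C4.

A difference of 1.0 kcal/mol or less is too close to call; above that, the lower reaction energy is the more negative or less positive one; right-hand side less left-hand side, taken between the separate, relaxed molecules of the two sides: that is either member's reaction energy; the same structures, those optimised in the gas phase, are used in both media; what is compared throughout is the electronic reaction energy at B3LYP-D3(BJ)/def2-SVP. In the gas phase the reaction energy of the 4-fluorophenyl member is -106.6 kcal/mol and that of the dimethoxyboryl member -105.0 kcal/mol: a difference of 1.6 kcal/mol, and the 4-fluorophenyl member lies lower. The 4-fluorophenyl member's reaction energy in a conductor-like polarizable continuum model of toluene amounts to -105.4 kcal/mol, the dimethoxyboryl member's to -103.6 kcal/mol; the difference comes to 1.8 kcal/mol, and the lower value belongs to the 4-fluorophenyl member. The difference, the dimethoxyboryl member's reaction energy less the 4-fluorophenyl member's, is what a formal exchange would cost or give: the dimethoxyboryl member's reaction forwards together with the 4-fluorophenyl member's backwards. The step from the gas phase to the conductor-like model of toluene changes the reaction energy of the 4-fluorophenyl member by +1.2 kcal/mol and that of the dimethoxyboryl member by +1.4 kcal/mol: the difference goes from +1.6 kcal/mol to +1.8 kcal/mol, a change of 0.2 kcal/mol. From 136 reactions of this class 114 pairs were formed and counted: the median shift of a reaction energy is 0.8 kcal/mol in size, the median change of a difference 0.3 kcal/mol; eight in ten differences change by 0.7 kcal/mol or less; ranking is possible in the gas phase for 87 pairs: in the conductor-like model of toluene the ranking comes out the same in 83, opposite in none, too close to call in 4; that count includes this pair. For a pair of the class that was not counted, no correction is applied: the difference in the gas phase is taken over in the conductor-like model of toluene, and eight times out of ten that misses by 0.7 kcal/mol or less; in 83 of the 87 ranked pairs the lower member stays the same; one reaction energy alone shifts by 0.8 kcal/mol in the median, at least double the 0.3 kcal/mol of a difference; the counts compare one setting with the other and give no verdict on the continuum model. In this pair the difference changes by 0.2 kcal/mol, within the rule's 0.7 kcal/mol; the ranking is the same both times: the 4-fluorophenyl member lies lower in the gas phase and in the conductor-like model of toluene.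

How often such an estimate holds was counted on some computed cases of the class; for further cases it may hold less often.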